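In the reaction under discussion, `O=[N+]([O-])[C@H]1[C@H](C(F)(F)F)[C@@H:9]2[CH:1]=[CH:3][C@H:7]1[C:8](=O)[O:2]2>>O=[C:8]=[O:2].O=[N+]([O-])[C@H]1[C@H](C(F)(F)F)[CH:9]=[CH:1][CH:3]=[CH:7]1`, two substituents stand next to the reacting atoms of the bicyclic reactant. The nitro group stands on the ring carbon bonded to C7, and the trifluoromethyl group stands on the ring carbon bonded to C9. These two substituted carbons are bonded to each other and form one bridge of the bicycle. C7 also carries C8, the carbonyl carbon of a cyclic ester, and C9 carries O2, the ring oxygen of that ester; C8 and O2 are bonded to each other, so the ester group spans C7 and C9. The remaining bridge is the double bond between C1 and C3, with C1 attached to C9 and C3 attached to C7.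

The step drawn here, read from left to right, is a retro-Diels-Alder loss of carbon dioxide from the bicyclic adduct of a 2-pyrone and an alkene.

As drawn, C7-C8 and C9-O2 break, and C8 departs with O2 and its carbonyl oxygen as carbon dioxide, `O=[C:8]=[O:2]`. O2-C8 rises to a double bond in that molecule. The remaining ring becomes the diene `O=[N+]([O-])[C@@H]1[CH:7]=[CH:3][CH:1]=[CH:9][C@H]1C(F)(F)F`: C3-C1 drops to a single bond, C7-C3 rises to a double bond and C1-C9 rises to a double bond. The two substituted carbons keep their groups in this ring. The drawing leaves three matters open: how high the barrier is, where the transition state lies and in what sequence the two bonds go.

Throughout, energies are given in electronic energy at B3LYP-D3(BJ)/def2-SVP in the gas phase and a barrier is counted from the minimum at the reactant end of the path, unless something else is named. For the bonds, the bond orders are of Wiberg's kind, in the IAO basis. The atoms to watch are C9 and O2 on one side and C7 and C8 on the other: 4% into the stretch of the path in which the bonds change, the electronic energy at B3LYP-D3(BJ)/def2-SVP in the gas phase stands at 10.9 kcal/mol above the minimum at the reactant end of the path; C7-C8 is 1.54 Å long (bond order 0.91), C9-O2 is 1.65 Å long (0.81).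

How high is the barrier? The calculation finds a barrier that comes to 33.0 kcal/mol above the minimum at the reactant end of the path, in electronic energy at B3LYP-D3(BJ)/def2-SVP in the gas phase. Beside it stands a barrier that comes to 39.6 kcal/mol above the minimum at the reactant end of the path, in electronic energy at ωB97M-V/def2-TZVP//B3LYP-D3(BJ)/def2-SVP in the gas phase.

Where does the transition state lie on this path? 50% of the stretch of the path in which the bonds change lies before the transition state. Early or late is judged here by the bond orders: on average the two breaking bonds have come 53% of their way at the transition state (early under 40%, late over 60%), which makes it central; the place on the way, in per cent of the stretch, is a second measure.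

Which of the two breaking bonds, C7-C8 or C9-O2, has come further at that point? At the transition state, C9-O2 is further along than C7-C8. Do they change together or one after the other? Along the path C7-C8 lags behind C9-O2, and along the path the bonds change in one stage. Bond by bond, C9-O2 has made half of its change by 40% of the stretch of the path in which the bonds change, and C7-C8 has made half of its change by 57% of that stretch.

The same atoms, C9 and O2, C7 and C8, are the ones to look at again: 97% into the stretch of the path in which the bonds change, the electronic energy at B3LYP-D3(BJ)/def2-SVP in the gas phase stands at 11.2 kcal/mol above the minimum at the reactant end of the path; C7-C8 is 2.37 Å long (bond order 0.08), C9-O2 is 2.42 Å long (0.03). The path goes on beyond the point at 97% of that stretch: the energy there is still 23.1 kcal/mol above the minimum at the product end of the path. Across the step, the calculation arrives at a -11.9 kcal/mol reaction energy between the minima at the two ends of the path, in electronic energy at B3LYP-D3(BJ)/def2-SVP in the gas phase.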